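`F/[CH:8]=[CH:5]/[CH:7]=[CH2:9].C[C:1](C)=[CH:4]C=O`

Note to self, bonds first: C9-C4 and C8-C1 have to be made, and nothing has to break outright in `F/[CH:8]=[CH:5]/[CH:7]=[CH2:9].C[C:1](C)=[CH:4]C=O>>C[C:1]1(C)[C@H:8](F)[CH:5]=[CH:7][CH2:9][C@@H:4]1C=O`. C4-C1 drops to a single bond. C9-C7 drops to a single bond, C5-C8 drops to a single bond, and C7-C5 rises to a double bond. Reading the drawing: C8 and C9 are the two ends of the four-carbon chain, C8 carrying the fluorine and C9 being a methylene end. C1 and C4 are the two carbons of the double bond in the other partner, with two methyl groups on C1 and the formyl group on C4. Joining both pairs closes a six-membered ring in the product, with C8 and C4 as its stereocentres.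

As drawn, from left to right, this step is a Diels-Alder reaction.

The saddle point is endo, with the formyl group s-cis to the C4-C1 double bond, and at this saddle the reacting atoms form a ring of six atoms. That saddle point and the minima on both sides were optimised at B3LYP-D3(BJ)/def2-SVP, and every other level here is a single point on those geometries. What is open: how far does the barrier shift at each other level, and which way? Where does each barrier then stand? And what happens to the reaction energy?

Unless something else is named, an energy here is an electronic energy at B3LYP-D3(BJ)/def2-SVP in the gas phase and a barrier is counted from the separated molecules.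

Shifts before barriers, one level at a time. Opening the list, set against B3LYP-D3(BJ)/def2-SVP, M06-2X/6-311+G(d,p)//B3LYP-D3(BJ)/def2-SVP raises the barrier, counted from the separated molecules, by 3.0 kcal/mol; both barriers are in electronic energy in the gas phase. Next in line, set against B3LYP-D3(BJ)/def2-SVP, PBE0-D3(BJ)/def2-TZVP//B3LYP-D3(BJ)/def2-SVP raises the barrier, counted from the separated molecules, by 2.0 kcal/mol; both barriers are in electronic energy in the gas phase. The last two levels share a name before the slash and differ in the basis set after it. Taking the pair in turn, set against B3LYP-D3(BJ)/def2-SVP, ωB97X-D/6-311+G(d,p)//B3LYP-D3(BJ)/def2-SVP raises the barrier, counted from the separated molecules, by 6.6 kcal/mol; both barriers are in electronic energy in the gas phase. For its partner, set against B3LYP-D3(BJ)/def2-SVP, ωB97X-D/def2-TZVP//B3LYP-D3(BJ)/def2-SVP raises the barrier, counted from the separated molecules, by 8.5 kcal/mol; both barriers are in electronic energy in the gas phase.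

Now the barriers themselves, in the same order, starting from the level of the geometry. The reference entry is a 14.4 kcal/mol barrier above the separated molecules, in electronic energy at B3LYP-D3(BJ)/def2-SVP in the gas phase. Beside it goes a 17.4 kcal/mol barrier above the separated molecules, in electronic energy at M06-2X/6-311+G(d,p)//B3LYP-D3(BJ)/def2-SVP in the gas phase. Then comes a 16.4 kcal/mol barrier above the separated molecules, in electronic energy at PBE0-D3(BJ)/def2-TZVP//B3LYP-D3(BJ)/def2-SVP in the gas phase. The pair sharing a name opens with a 21.0 kcal/mol barrier above the separated molecules, in electronic energy at ωB97X-D/6-311+G(d,p)//B3LYP-D3(BJ)/def2-SVP in the gas phase. It closes with a 22.9 kcal/mol barrier above the separated molecules, in electronic energy at ωB97X-D/def2-TZVP//B3LYP-D3(BJ)/def2-SVP in the gas phase.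

Now the far end of the step, the product with its ring closed, in the same order again. The reference entry here is a -39.6 kcal/mol reaction energy between the separate, relaxed molecules of the two sides, in electronic energy at B3LYP-D3(BJ)/def2-SVP in the gas phase. Beside it goes a -45.0 kcal/mol reaction energy between the separate, relaxed molecules of the two sides, in electronic energy at M06-2X/6-311+G(d,p)//B3LYP-D3(BJ)/def2-SVP in the gas phase. Then comes a -43.3 kcal/mol reaction energy between the separate, relaxed molecules of the two sides, in electronic energy at PBE0-D3(BJ)/def2-TZVP//B3LYP-D3(BJ)/def2-SVP in the gas phase. The pair opens with a -44.0 kcal/mol reaction energy between the separate, relaxed molecules of the two sides, in electronic energy at ωB97X-D/6-311+G(d,p)//B3LYP-D3(BJ)/def2-SVP in the gas phase. It closes with a -41.3 kcal/mol reaction energy between the separate, relaxed molecules of the two sides, in electronic energy at ωB97X-D/def2-TZVP//B3LYP-D3(BJ)/def2-SVP in the gas phase.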